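`CCOC(=O)c1cc[c:9]([O:2][C:3](OC)=[S:6])cc1`

The reacting atoms sit on one side of a benzene ring, and an ethyl ester group stands on the ring carbon opposite C9. C9 carries the oxygen O2, O2 is joined to C3, and C3 bears a methoxy group and a double bond to the sulfur S6. The step as drawn is `CCOC(=O)c1cc[c:9]([O:2][C:3](OC)=[S:6])cc1>>CCOC(=O)c1cc[c:9]([S:6][C:3](OC)=[O:2])cc1`. As drawn, from left to right, this step is a 1,3 shift of an aryl group from oxygen to sulfur in O-aryl thiono compounds.

The molecule on the left, `CCOC(=O)c1cc[c:9]([O:2][C:3](=[S:6])OC)cc1`, is a neutral ring compound with a thiocarbonyl carbon at C3, and its one carbonyl group is that of the ethyl ester. The molecule on the right, `CCOC(=O)c1cc[c:9]([S:6][C:3](=[O:2])OC)cc1`, is a neutral isomer of it. There, C9 carries S6, S6 is joined to C3, and C3 bears the methoxy group and a double bond to O2, which makes C3 a carbonyl carbon and gives the product a second carbonyl group.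

C9-S6 is the new bond on the product side, and C9-O2 is the bond that is gone from the left side. O2-C3 rises to a double bond, and C3-S6 drops to a single bond.

C9 has no hydrogen, and each of its two ring neighbours has one. C3 has no hydrogen either: its three partners on each side are O2, S6 and the methoxy oxygen. O2 has two bonded partners on the left and one on the right, and S6 has one on the left and two on the right.

Both levels are run on one set of geometries, from B3LYP-D3(BJ)/def2-SVP; all energies are electronic energies in the gas phase; reaction energies are differences between the reactant and the product, each at its lowest located minimum. This step's reaction energy is -12.8 kcal/mol at B3LYP-D3(BJ)/def2-SVP and -15.5 kcal/mol at B3LYP-D3(BJ)/def2-TZVP; the shift is -2.7 kcal/mol. Over 253 counted steps of this class, the median shift is -2.4 kcal/mol, with eight of ten between -2.9 kcal/mol and -2.2 kcal/mol; this step is among those counted and lies inside that span. Given a further step of the class, take 2.4 kcal/mol off the value at B3LYP-D3(BJ)/def2-SVP, and the result estimates that step's reaction energy at B3LYP-D3(BJ)/def2-TZVP; 0.5 kcal/mol is the margin, that span's farthest reach from its median; what the margin covers is the shift's spread among the counted steps, not the error of either level. Worked on this step, -12.8 kcal/mol less 2.4 kcal/mol makes -15.2 kcal/mol; the calculation at B3LYP-D3(BJ)/def2-TZVP has -15.5 kcal/mol, a gap of 0.3 kcal/mol, inside the margin; without the median shift the two values lie 2.7 kcal/mol apart.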